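`C[C:7]#[N+:2][CH2-:1].C[C:3]#[C:5]c1ccccn1>>C[C:7]1=[N:2][CH2:1][C:5](c2ccccn2)=[C:3]1C`

`[CH:7]#[N+:2][CH2-:1].C[C:3]#[C:5]c1ccccn1>>C[C:3]1=[C:5](c2ccccn2)[CH2:1][N:2]=[CH:7]1`

Read from left to right, both reactions drawn here are of one class: each is a 1,3-dipolar cycloaddition of a nitrile ylide to an alkyne.

In the methyl member and the hydrogen member alike, the alkyne is the same molecule: C3 and C5 share its triple bond, C3 carries a methyl group, and C5 carries a pyridine ring, bonded through the ring carbon next to the ring nitrogen. The nitrile ylide in each reaction is a chain of three atoms: the methylene carbon C1, with a formal negative charge, is bonded to N2, with a formal positive charge, and N2 is triple-bonded to C7. Two bonds form, C7-C3 and C1-C5, and none breaks as drawn. C3-C5 is a triple bond in the alkyne and a double bond in the product. The one group that is changed sits directly on C7, an atom that gains a bond: the methyl member has a methyl group there, the hydrogen member a hydrogen atom. Each product is a five-membered ring of four carbon atoms and one nitrogen atom. In this ring, N2 is double-bonded to C7 and single-bonded to C1, a methylene carbon between N2 and C5. The product of the methyl member has methyl groups on the neighbouring ring carbons C7 and C3; that of the hydrogen member has a hydrogen atom on C7 and a methyl group on C3.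

The zero of both barriers is the separated molecules; all barriers here are electronic energies from one level, B3LYP-D3(BJ)/def2-SVP; one set of geometries, from the gas phase, serves both media; gaps of 1.0 kcal/mol or less are left uncalled.

For the methyl member the barrier in the gas phase is 4.3 kcal/mol, for the hydrogen member it is 5.5 kcal/mol; the methyl member's is the lower by 1.2 kcal/mol.

In a conductor-like polarizable continuum model of toluene, the methyl member has a barrier of 5.5 kcal/mol and the hydrogen member one of 7.5 kcal/mol: the two lie 2.0 kcal/mol apart, and the methyl member has the lower barrier.

Set against the gas phase, the conductor-like model of toluene moves the methyl member's barrier by +1.2 kcal/mol and the hydrogen member's by +2.0 kcal/mol; with its sign, as the hydrogen member's barrier less the methyl member's, the gap reads +1.2 kcal/mol and then +2.0 kcal/mol: a move of 0.8 kcal/mol.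

Over 136 counted pairs, made of 153 reactions of this class, 1.0 kcal/mol is the median size of a barrier's move and 0.3 kcal/mol that of a gap's; eight of ten gaps move by 0.5 kcal/mol or less; of the 99 pairs whose gap is called in the gas phase, the order in the conductor-like model of toluene is the same in 94, the reverse in none and too close to call in 5; this pair is among those counted.

For a further pair of this class, take the gap in the gas phase as the estimate of the gap in the conductor-like model of toluene, usually to within 0.5 kcal/mol; a barrier by itself moves by 1.0 kcal/mol in the median, at least twice as far as a gap (0.3 kcal/mol); these numbers leave aside how near the continuum model comes to the truth.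

Here the gap moves by 0.8 kcal/mol, which is beyond the allowance of 0.5 kcal/mol; the order of the two holds, with the methyl member the lower in the gas phase as in the conductor-like model of toluene.

How often such an estimate holds was counted on some computed cases of the class; for further cases it may hold less often.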